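`CCC(=O)[C:1]#[N+:7][S-:8].Fc1cccc([CH:3]=[O:9])c1`

Bonds to make: C1-C3 and S8-O9, in `CCC(=O)[C:1]#[N+:7][S-:8].Fc1cccc([CH:3]=[O:9])c1>>CCC(=O)[C:1]1=[N:7][S:8][O:9][C@@H:3]1c1cccc(F)c1`. The step drawn here, read from left to right, is a 1,3-dipolar cycloaddition of a nitrile sulfide to a carbonyl group. This way round is one of two ways in which these two partners could add; calculation alone does not settle which way such partners take in an experiment.

Take the first partner, `CCC(=O)[C:1]#[N+:7][S-:8]`. Its reacting chain runs C1, N7, S8: C1 is triple-bonded to N7, N7 carries a formal plus charge, and S8, bonded to N7 alone, carries a formal minus charge. Beyond that chain, C1 bears the carbonyl carbon of a propanoyl group. The second partner, `[O:9]=[CH:3]c1cccc(F)c1`, is meta-fluorobenzaldehyde. C3 is its aldehyde carbon, bearing one hydrogen and the aryl ring, and it is double-bonded to O9, which has no other bond. The fluorine stands meta to C3 on that ring.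

Now the changes. The carbon end of the nitrile sulfide bonds to the aldehyde carbon, so C1-C3 forms. The sulfur end bonds to the aldehyde oxygen, so S8-O9 forms. C3-O9 drops to a single bond, and C1-N7, triple in the partner, is drawn double in the product. No bond breaks outright in the drawing.

What is new in `CCC(=O)[C:1]1=[N:7][S:8][O:9][C@@H:3]1c1cccc(F)c1` is a five-membered ring closed by those two bonds, with the formal charges on N7 and S8 gone. C1 now bears C3 as well as the propanoyl group. C3 now bears O9 and C1 beside its hydrogen and aryl ring, and it is a stereocentre, drawn in one configuration.

One level throughout, B3LYP-D3(BJ)/def2-SVP, geometries and harmonic frequencies included; 298.15 K, ideal gases at 1 atm each; in this class two molecules meet at the saddle point; each barrier is taken from the separated molecules. From electronic to Gibbs free energy a barrier adds three changes: zero-point energy, thermal enthalpy, and entropy times minus the temperature. A correction of +14.3 kcal/mol leads from this step's barrier of 10.4 kcal/mol in electronic energy to 24.7 kcal/mol in free energy. +13.8 kcal/mol is the entropy term by itself: where two molecules moved and turned freely, one unit does so at the saddle point, and the rest has become vibration. Four in five corrections among 52 counted steps of this class fall between +12.3 kcal/mol and +15.1 kcal/mol; the median is +13.8 kcal/mol; the step told here lies inside that range. For a further step of the class: its electronic barrier plus 13.8 kcal/mol, margin 1.5 kcal/mol: enough in at least four of five counted steps. 10.4 kcal/mol plus 13.8 kcal/mol makes 24.2 kcal/mol; computed: 24.7 kcal/mol; the gap, 0.5 kcal/mol, lies inside the margin.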